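Begin with what the forecaster could see, and what it could not. You get the same view it had: the drawn structures, the bonds that change, the level and the medium. What was hidden? Every number of the calculation. Here is the step: `CC/[CH:3]=[CH:7]/[CH2:2][O:1][C:8](C(Cl)(Cl)Cl)=[NH:4]>>CC[C@@H:3]([CH:7]=[CH2:2])[NH:4][C:8](C(Cl)(Cl)Cl)=[O:1]`

As drawn, from left to right, this step is a [3,3]-sigmatropic rearrangement of an allylic imidate to an amide (the Overman type).

What can you read off the drawing? On the left, C2 is a methylene group bonded to O1 and to C7. O1 is bonded to C8, and C8 carries the trichloromethyl group and a double bond to N4. C7 shares a double bond with C3, and C3 bears the ethyl group. Now look at the right-hand side. Which bonds have to change? N4-C3 forms and O1-C2 breaks. Around them, C8-O1 rises to a double bond and N4-C8 drops to a single bond, while C2-C7 rises to a double bond and C7-C3 drops to a single bond. The nitrogen now sits on the carbon with the ethyl group, and the vinyl end is free.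

So what would you forecast from that alone? The forecaster reasoned that the trichloromethyl group would pull electron density from C8, which should weaken the ether-type carbon-oxygen bond. It reasoned that this should lower the barrier relative to a plain all-carbon shift. It expected the ethyl group on C3 to make bond formation at that carbon slightly harder and the barrier a bit higher. The forecaster guessed one figure for the barrier from these considerations. Then came the geometry. The forecaster expected both partial bonds to be long across the ring of six atoms. It expected N4-C3 to be the longer of the two, since nitrogen would be attacking a substituted carbon. The forecaster concluded that the transition state would be central.

Now turn to the calculation, and start with the energies. Unless the sentence names something else, read every energy as electronic energy at ωB97M-V/def2-TZVP on geometries from B3LYP-D3(BJ)/def2-SVP in the gas phase and every barrier as measured from the reactant at its lowest located minimum. Between the two ends of the step the calculation places a reaction energy of -18.0 kcal/mol between the reactant and the product, each at its lowest located minimum, in electronic energy at ωB97M-V/def2-TZVP//B3LYP-D3(BJ)/def2-SVP in the gas phase.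

How high is the climb? The calculation gives a barrier that comes to 34.1 kcal/mol above the reactant at its lowest located minimum, in electronic energy at ωB97M-V/def2-TZVP//B3LYP-D3(BJ)/def2-SVP in the gas phase. The blind forecast of 25.0 kcal/mol for the barrier in electronic energy above the reactant at its lowest located minimum at ωB97M-V/def2-TZVP//B3LYP-D3(BJ)/def2-SVP in the gas phase came out 9.1 kcal/mol too low.

Next, the saddle point itself, which has a single imaginary frequency of 380i cm-1. Its six ring atoms lie roughly as in the chair form of cyclohexane. Take the breaking bond: the optimised structures have O1-C2 measuring 1.45 Å at the reactant end of the path, then O1-C2 measuring 1.98 Å at the transition state. The forecast of 2.00 Å for O1-C2 came out 0.02 Å too long, which counts as a hit.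

What about the forming bond? The product end has N4-C3 measuring 1.47 Å at the product end of the path, and the saddle point has N4-C3 measuring 2.23 Å at the transition state. The forecast of 2.20 Å for N4-C3 came out 0.03 Å too short, which counts as a hit.

How far along is the saddle point? Charges are IAO charges and bond orders are Wiberg bond orders in the IAO basis, at B3LYP-D3(BJ)/def2-SVP. The two bonds in question stand at an N4-C3 bond order of 0.27 at the transition state and an O1-C2 bond order of 0.37. In the surrounding ring you find a C8-O1 bond order of 1.39 and an N4-C8 bond order of 1.57. The allyl part shows a C2-C7 bond order of 1.43 and a C7-C3 bond order of 1.48.

Now the charges, atom by atom. On the oxygen the computed values are a charge of -0.33 e on O1 at the reactant end of the path and a charge of -0.43 e on O1 at the transition state. On the carbon that receives the nitrogen they are a charge of -0.11 e on C3 at the reactant end of the path and a charge of 0.02 e on C3 at the transition state.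

And the motion across the saddle point? O1-C2 makes up 57% of the stretching of the two forming and breaking bonds in the imaginary mode. The path has a single stage. In terms of progress, N4-C3 has made 29% of its change in bond order at the transition state, and O1-C2 has made 58% of its change in bond order. At the transition state, O1-C2 is further along than N4-C3. The two forming and breaking bonds have made 43% of their change in bond order on average at the transition state. The blind forecast that the transition state would be central holds: this is a central transition state.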